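Which ring of atoms holds the bonds that change in `C[C:2](C)([CH:8]=O)[CH2:5][OH:6]>>C[C:2](C)=[CH2:5].O=[CH:8][OH:6]`? At the saddle point the reacting atoms C2, C5, O6 and C8 form a ring of four atoms. This step is classed by the bonds that change in it: a carbon-oxygen bond forms, a carbon-carbon bond breaks, a carbon-oxygen bond breaks and a carbon-carbon single bond becomes a double bond; the other members are steps that start from one molecule, taken from two public data sets and computed anew, that share this pattern. For the class it counts which bonds change and which of them share an atom, nothing else in the molecule; no member has more than 10 non-hydrogen atoms.

What is the reactant? The single molecule `C[C:2](C)([CH:8]=O)[CH2:5][OH:6]` is an aldehyde that also carries a hydroxyl group. C2 is a quaternary carbon with four carbon neighbours: two methyl groups, the aldehyde carbon C8 and the methylene carbon C5. C8 bears one hydrogen and a doubly bonded oxygen. C5 bears two hydrogens and the hydroxyl oxygen O6, and O6 bears one hydrogen.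

Which bonds change, and between which atoms? The C8-O6 bond forms. C2-C8 and C5-O6 break. C2-C5 rises to a double bond.

What is new in the products? Two molecules stand on the right of the arrow. The alkene `[CH2:5]=[C:2](C)C`, isobutene, has its new double bond between C2 and C5. In formic acid, `O=[CH:8][OH:6]`, C8 now bears O6 as its hydroxyl group.

In this class one molecule passes through the saddle point; its barriers here are measured from the minimum at the reactant end of the path, at B3LYP-D3(BJ)/def2-SVP, gas phase, on that level's own geometries and harmonic frequencies. No vibration is ever at rest; what all of them keep at absolute zero is the zero-point energy, and its change enters the barrier. This step's barrier goes from 58.9 kcal/mol in electronic energy to 57.0 kcal/mol with zero-point energy: by -1.9 kcal/mol. 325 steps counted for the class: a median correction of -3.1 kcal/mol, four in five between -4.3 kcal/mol and -2.0 kcal/mol; this step's correction lies over that range. A margin of 1.2 kcal/mol around the electronic barrier less 3.1 kcal/mol took in at least four in five of these steps: keep it for a further step. The rule's answer for this step is 55.8 kcal/mol, the calculated barrier 57.0 kcal/mol; they part by 1.2 kcal/mol: inside the margin; the margin is the greater distance from the median to an end of the range, so a step past the end nearer the median may still fall inside it.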